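Start with what sits on the reacting carbons. In the diene `[CH2:4]=[CH:6]/[CH:2]=[CH:1]/OC(C)=O`, C1 carries the acetoxy oxygen, C2 and C6 are the inner carbons, and C4 is the bare methylene end. In the dienophile `O=C/[CH:8]=[CH:5]/Cl`, C8 carries the aldehyde group and C5 carries the chlorine. Drawn out, C4-C8 forms and C1-C5 forms, C6-C2 rises to a double bond, and C4-C6, C2-C1 and C8-C5 each drop to a single bond. The product `CC(=O)O[C@H]1C=CC[C@H](C=O)[C@H]1Cl` is a cyclohexene with acetoxy, chlorine and aldehyde on three neighbouring ring carbons. At the saddle point the reacting atoms form a ring of six, exo, with the aldehyde carbonyl s-cis to the C8-C5 double bond.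

Now the blind estimate, before any number. The forecaster reasoned that the ester oxygen on C1 pushes electron density into the diene while the aldehyde on C8 pulls it out of the dienophile. It reasoned, mistakenly, that the connectivity asked for is therefore the electronically matched one (the matched one would join the nucleophilic C4 to the electrophilic C5), and it expected the chlorine to change this only slightly. The forecaster judged that the exo approach should cost something against an endo one, and that the supposedly matched donor and acceptor pairing would partly make up for it. For the reaction energy, the forecaster argued that trading two pi bonds for two sigma bonds should release a lot of energy. It expected the three adjacent substituents in the product to take some of that back.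

Convention for these notes: unless something else is named, an energy here is an electronic energy at ωB97M-V/def2-TZVP on geometries from B3LYP-D3(BJ)/def2-SVP in the gas phase, and a barrier is counted from the separated molecules. For this saddle point the calculation gives an 18.8 kcal/mol barrier in electronic energy above the separated molecules at ωB97M-V/def2-TZVP//B3LYP-D3(BJ)/def2-SVP in the gas phase. On the barrier, the blind forecast of 20.0 kcal/mol for the barrier in electronic energy above the separated molecules at ωB97M-V/def2-TZVP//B3LYP-D3(BJ)/def2-SVP in the gas phase was 1.2 kcal/mol too high, which counts as a hit. The two sides of the reaction are separated by a reaction energy of -45.2 kcal/mol in electronic energy between the separate, relaxed molecules of the two sides at ωB97M-V/def2-TZVP//B3LYP-D3(BJ)/def2-SVP in the gas phase. The blind forecast of -30.0 kcal/mol for the reaction energy in electronic energy between the separate, relaxed molecules of the two sides at ωB97M-V/def2-TZVP//B3LYP-D3(BJ)/def2-SVP in the gas phase was 15.2 kcal/mol too high.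

Same saddle point, next kinds of energy. With vibrational corrections, going from electronic energy to electronic energy with zero-point energy at B3LYP-D3(BJ)/def2-SVP in the gas phase raises the barrier, counted from the separated molecules, by 1.7 kcal/mol. Then going from electronic energy to enthalpy at B3LYP-D3(BJ)/def2-SVP in the gas phase moves the barrier, counted from the separated molecules, by 0.9 kcal/mol, which counts as about the same. The harmonic free energy comes out as a 34.0 kcal/mol barrier in free energy (harmonic, 1 atm) above the separated molecules at ωB97M-V/def2-TZVP//B3LYP-D3(BJ)/def2-SVP in the gas phase. Note to self on the low modes after Grimme: each vibration's entropy is interpolated between harmonic oscillator and free rotor, leaning toward the rotor the softer the vibration is, while zero-point energy and enthalpy stay harmonic. Treated that way, I get a 34.8 kcal/mol barrier in free energy (low modes after Grimme, 1 atm) above the separated molecules at ωB97M-V/def2-TZVP//B3LYP-D3(BJ)/def2-SVP in the gas phase. Changing the standard state as well leaves a 32.9 kcal/mol barrier in free energy (low modes after Grimme, 1 M) above the separated molecules at ωB97M-V/def2-TZVP//B3LYP-D3(BJ)/def2-SVP in the gas phase.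

Last, the level of theory on fixed geometries: the barrier in electronic energy above the separated molecules in the gas phase, always with the saddle point and the minima on both sides as optimised at B3LYP-D3(BJ)/def2-SVP, comes to 11.8 kcal/mol at B3LYP-D3(BJ)/def2-SVP, 11.5 kcal/mol at B3LYP-D3(BJ)/6-31G(d), 18.4 kcal/mol at M06-2X/def2-TZVP, 14.5 kcal/mol at PBE0-D3(BJ)/def2-TZVP and 18.8 kcal/mol at ωB97M-V/def2-TZVP. Counted as shifts, set against B3LYP-D3(BJ)/def2-SVP, M06-2X/def2-TZVP//B3LYP-D3(BJ)/def2-SVP raises the barrier, counted from the separated molecules, by 6.5 kcal/mol, both in electronic energy in the gas phase. Likewise, set against B3LYP-D3(BJ)/def2-SVP, PBE0-D3(BJ)/def2-TZVP//B3LYP-D3(BJ)/def2-SVP raises the barrier, counted from the separated molecules, by 2.7 kcal/mol, both in electronic energy in the gas phase. For the other small basis, set against B3LYP-D3(BJ)/def2-SVP, B3LYP-D3(BJ)/6-31G(d)//B3LYP-D3(BJ)/def2-SVP moves the barrier, counted from the separated molecules, by 0.3 kcal/mol, which counts as about the same, both in electronic energy in the gas phase.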